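Seeing `[CH2:6]=[CH:3][CH2:2][O:7]/[C:4](C#CC#CC[C@@H]1[C@@H](O1)CCCCCCC)=[CH:5]/C>>[CH2:6]([C@@H:5](C)[C:4](C#CC#CC[C@@H]1[C@H](CCCCCCC)O1)=[O:7])[CH:3]=[CH2:2]`, the forecaster thought that the six atoms C6, C3, C2, O7, C4 and C5 would carry the change and that the epoxide and the heptyl chain would be spectators. As drawn, the step is a Claisen shift of an allyl enol ether.

Note on the drawings. In the reactant C2 is bonded to O7, and C4 carries O7, the diyne chain and a double bond to C5, which bears a methyl group. In the product C4 is a ketone carbon next to the diyne, and C2 is the terminal carbon of an alkene. C6-C5 forms and C2-O7 breaks. C4-C5 falls to a single bond, O7-C4 turns into a double bond, C3-C2 becomes double, and C6-C3 turns into a single bond.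

Barrier first. The forecaster reasoned from the unsubstituted parent as its reference. It judged that the diyne would matter only through the alkyne on C4. That alkyne should conjugate with the developing carbonyl and stabilise the transition state. It thought a substituent at C4 should also favour a more dissociative transition state. The forecaster expected the methyl group on C5 to help slightly through a more nucleophilic enol ether, at a small cost at the forming bond. It concluded that the barrier should come out under the parent's value.

Then lengths. The forecaster reasoned that cleavage of C2-O7 would run ahead of formation of C6-C5. It expected a clearly stretched C2-O7. C6-C5 should be long at the transition state, because bond formation should lag and the exothermic reaction should keep that structure on the reactant side.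

Now the calculation. A neural network potential named OrbMol v2 gave both energies and geometries. The scale is gas-phase electronic energy, from the path's first minimum. The climb comes out as a barrier of 28.1 kcal/mol, and the blind forecast of 27.0 kcal/mol for the barrier lies 1.1 kcal/mol under the calculated value. Next comes a reaction energy of -17.3 kcal/mol, from the first minimum to the last. One starting conformer stands behind the barrier.

Wiberg bond orders stem from GFN2-xTB. The saddle point has C6-C5 with a bond order of 0.39 at the saddle point and C2-O7 with a bond order of 0.49. In the enol part, the same structure has C4-C5 with a bond order of 1.37 and O7-C4 with a bond order of 1.33. In the allyl part, the optimised structure has C3-C2 with a bond order of 1.37 and C6-C3 with a bond order of 1.51.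

On to the carbon-oxygen bond: the reactant has a C2-O7 distance of 1.43 Å in the path's first minimum. The saddle point has C2-O7 measuring 1.84 Å at the saddle, and the guess of 1.97 Å for C2-O7 is 0.13 Å longer than the calculated value. The product has C6-C5 at 1.53 Å at the end of the path. At the transition state the calculation shows C6-C5 measuring 2.13 Å at the transition state, and the forecast of 2.30 Å for C6-C5 is 0.17 Å longer than the calculated value. The potential was trained to match ωB97M-V in def2-TZVPD. The energy of the saddle point was lowered by three tenths of a kcal/mol, a shift fitted to DFT on related steps.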